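Which bonds have to be made and broken in `COC[C:7]1=[CH:1][C@H:8](c2ccccc2)[N:4]=[N:5][CH2:3]1>>COC[C:7](/[CH:1]=[CH:8]/c1ccccc1)=[CH2:3].[N:4]#[N:5]`? C8-N4 and C3-N5 break, and these are the two bonds that hold the nitrogen pair in the ring. No pair of atoms that is unconnected in the reactant becomes connected in the products. Everything else is a change of order: C8-C1 rises to a double bond, C7-C3 rises to a double bond, and C1-C7 drops to a single bond. N5-N4, drawn double, ends as a triple bond.

What does the reactant look like as drawn? `COC[C:7]1=[CH:1][C@H:8](c2ccccc2)[N:4]=[N:5][CH2:3]1` is a six-membered ring of four carbons and two adjacent nitrogens. Going round it, the atoms run C7, C1, C8, N4, N5, C3. C7 carries the methoxymethyl group, and C1 carries one hydrogen. C8 is a stereocentre with the phenyl group and one hydrogen, and C3 is a methylene group joined to N5.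

What is left once the nitrogens have gone? N4 and N5 leave as `N#N`, with no carbon attached to either. The four carbons stay linked as an open chain, C3, C7, C1, C8, in the diene `[CH2:3]=[C:7](/[CH:1]=[CH:8]/c1ccccc1)COC`. C3 is now a methylene end, C7 keeps the methoxymethyl group, and C8 keeps the phenyl group. The stereocentre at C8 is gone, and the C8-C1 double bond is drawn trans.

How do the drawn double bonds compare in number? The ring holds two double bonds, one between carbons and one between nitrogens. The products hold two carbon-carbon double bonds and one nitrogen-nitrogen triple bond, and one molecule has become two.

How high is the saddle point between this ring and the two products?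

Energies are electronic, at B3LYP-D3(BJ)/def2-SVP; the barrier is counted from the minimum at the reactant end of the path; each number in a solvent rests on single points at the gas-phase geometries and is set against the gas phase; 0.5 kcal/mol or less counts as about the same. The calculation gives this ring opening a barrier of 5.9 kcal/mol in the gas phase.

For acetonitrile, the conductor-like model raises the barrier by 1.3 kcal/mol; SMD raises it by 2.0 kcal/mol. For toluene, the conductor-like model raises the barrier by 0.7 kcal/mol; SMD raises it by 1.2 kcal/mol. Acetonitrile leaves the barrier 0.6 kcal/mol above where toluene leaves it, both in the conductor-like model.

Charges are IAO charges. The labelled atoms are, as drawn, the ring atoms C1, C3, C7, C8, N4 and N5: at them C8-N4 and C3-N5 break, C8-C1 and C7-C3 rise to double bonds, C1-C7 drops to a single bond, and N5-N4 ends as a triple bond. The labelled atoms bear about as much charge, whatever its sign, at the transition state as at the reactant end of the path. In every 100 steps computed alike whose labelled atoms bear about as much charge, signs aside, at the transition state, acetonitrile in the conductor-like model lowers the barrier in 46, raises it in 18 and leaves it about the same in 36: this step belongs to the 18 with the higher barrier; in SMD acetonitrile raises this step's barrier.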